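`CCC[C:4]#[N+:7][CH-:1][C:3]1=[C:9]([CH3:2])CCC1>>CCC/[CH:4]=[N:7]/[CH:1]=[C:3]1/CCC[C:9]1=[CH2:2]`

`c1ccc([C:4]#[N+:7][CH-:1][C:3]2=[C:9]([CH3:2])CCC2)cc1>>c1ccc(/[CH:4]=[N:7]/[CH:1]=[C:3]2/CCC[C:9]2=[CH2:2])cc1`

The two reactions shown share their class: either one, taken from left to right as drawn, is a [1,6] shift of hydrogen from a methyl group, cis to the dipole on the far carbon of the vinyl group, to the nitrile carbon of a C-vinyl nitrile ylide, giving a 2-azatriene.

The one change between the two reactions is the group on C4: the propyl member carries a propyl group there, the phenyl member a phenyl group. On the left-hand side of each stands a nitrile ylide: C4 is the nitrile carbon, triply bonded to the positively charged N7, and N7 is bonded to the negatively charged carbon C1. C1 is attached to C3 of a five-membered carbon ring, in which C3 and C9 are joined by a double bond, and C9 bears the methyl carbon C2, with H2 among its three hydrogens. On the right-hand side of each stands an azatriene with no formal charges. The H2-C4 bond is new and the H2-C2 bond is gone, so C4 bears a hydrogen and C2 is a methylene end. C2-C9 and C3-C1 are double bonds on the right-hand side, and C9-C3 is a single bond there. The triple bond at C4 is a carbon-nitrogen double bond on that side. The changed group is bonded directly to C4 on both sides, so it sits on an atom whose bonds change, the atom that bears H2 on the right-hand side. Along the chain, N7, C1, C3 and C9 lie between C4 and C2, the atom that bears H2 on the left-hand side.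

What is compared throughout is the electronic reaction energy in the gas phase; at neither level is a structure relaxed again: reactants and products stand as optimised at B3LYP-D3(BJ)/def2-SVP; for both members the reaction energy is taken between the reactant and the product, each at its lowest located minimum, right-hand side less left-hand side; a difference of 1.0 kcal/mol or less is too close to call; above that, the lower reaction energy is the more negative or less positive one. The propyl member's reaction energy at B3LYP-D3(BJ)/def2-SVP amounts to -20.0 kcal/mol, the phenyl member's to -22.1 kcal/mol: the phenyl member is lower in reaction energy by 2.1 kcal/mol. The propyl member has a reaction energy of -20.1 kcal/mol at B3LYP-D3(BJ)/def2-TZVP, the phenyl member one of -22.3 kcal/mol; the phenyl member's reaction energy is the lower of the two, by 2.2 kcal/mol. The difference, the phenyl member's reaction energy less the propyl member's, is itself a reaction energy: that of a formal exchange, the phenyl member's reaction run forwards and the propyl member's run backwards. As the level changes, the propyl member's reaction energy shifts by -0.1 kcal/mol, the phenyl member's by -0.2 kcal/mol; that takes the difference from -2.1 kcal/mol to -2.2 kcal/mol: a change of 0.1 kcal/mol. For 123 counted pairs from 113 reactions of the class, a reaction energy shifts by 0.7 kcal/mol in the median, a difference by 0.4 kcal/mol (sizes only); eight in ten differences change by 0.7 kcal/mol at most; ranking is possible at B3LYP-D3(BJ)/def2-SVP for 88 pairs: at B3LYP-D3(BJ)/def2-TZVP the ranking comes out the same in 77, opposite in none, too close to call in 11; this pair was itself counted for the class. In the case of one more pair from this class, the difference at B3LYP-D3(BJ)/def2-SVP is kept as the estimate at B3LYP-D3(BJ)/def2-TZVP, with 0.7 kcal/mol either way covering eight cases out of ten; the ranking is kept in 77 of 88 ranked pairs; one reaction energy alone shifts by 0.7 kcal/mol in the median, more than the 0.4 kcal/mol of a difference but short of double; what is measured is the change of level, not the error of either level. This pair: a change of 0.1 kcal/mol in the difference, within the 0.7 kcal/mol that covers eight pairs in ten; at B3LYP-D3(BJ)/def2-SVP as at B3LYP-D3(BJ)/def2-TZVP, the lower reaction energy belongs to the phenyl member.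

How often such an estimate holds was counted on some computed cases of the class; for further cases it may hold less often.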